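The forecaster thought first of a retro-ene fragmentation when it saw `[CH:8]#[C:6][CH2:5][N:3]1C[CH2:7]1`. What can be read off the drawing without any calculation? A three-membered ring holds N3 and C7, and N3 carries a chain of three carbons, C5, C6 and C8. In `C1[N:3]([CH2:5][C:6]#[CH:8])[CH2:7]1>>[CH2:8]=[C:6]=[CH2:5].C1[N:3]=[CH:7]1` the hydrogen H7 leaves the ring and ends on the chain. C7-H7 breaks, C8-H7 forms, and C5-N3 breaks. The fragments are `[CH2:8]=[C:6]=[CH2:5]` and `[CH:7]1=[N:3]C1`. The six atoms H7, C7, N3, C5, C6 and C8 close a ring at the saddle point.

What would have to be known to guess the height of the climb? The forecaster reasoned that the hydrogen comes from a ring carbon whose bond to hydrogen is strong. It reasoned that a double bond inside a three-membered ring would make the ring product costly. It thought, mistakenly, that delivery of a hydrogen onto an alkyne carbon should be harder than delivery onto an alkene carbon; in retro-ene reactions it is usually about as easy or easier. The lone pair on nitrogen was expected to help by pushing on the bond to the chain. The forecaster concluded that the barrier should lie above what ordinary heating can supply.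

And where would the hydrogen sit? The forecaster argued that the bond from nitrogen to the chain would run ahead of the hydrogen motion. It expected that this would leave the hydrogen shared evenly between its two carbons. The two distances to H7 were therefore guessed equal, and the transition state was expected to be central.

Now the geometry. How far has each of the three bonds moved? The starting structure has C7-H7 measuring 1.10 Å at the reactant end of the path and C5-N3 measuring 1.46 Å. The saddle point found by the calculation shows 1.25 Å for C8-H7 and 1.52 Å for C7-H7 and 1.93 Å for C5-N3 at the transition state. Is the hydrogen evenly placed between its carbons? By the calculation, C8-H7 at the transition state, 1.25 Å, is shorter than C7-H7, 1.52 Å.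

Distances alone do not say how much bonding is left, so a second yardstick is needed. For what comes next, the bond orders are of Wiberg's kind, in the IAO basis and the charges are IAO charges, at B3LYP-D3(BJ)/def2-SVP. The calculation gives C8-H7 with a bond order of 0.60 at the transition state and C7-H7 with a bond order of 0.32, and for the link to nitrogen C5-N3 with a bond order of 0.48. How does that read as progress? On average the three forming and breaking bonds stand at 61% of their change in bond order. As for the two bonds to hydrogen, at the transition state, C7-H7 and C8-H7 are about equally far along. By bond order C5-N3 trails both, so the guess that it would run ahead of the hydrogen motion does not hold. Does anything happen separately? Along the path the bonds change in one stage, and the calculation gives a synchronicity of 0.93 at the transition state.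

Does charge pile up on the moving hydrogen? The calculation gives H7 with a charge of 0.13 e at the reactant end of the path and then H7 with a charge of 0.12 e at the transition state.

Only now the energy, and it needs a convention: barriers are counted from the minimum at the reactant end of the path; unless something else is named they are given in electronic energy, in the gas phase, at ωB97M-V/def2-TZVP//B3LYP-D3(BJ)/def2-SVP. The calculation gives a 57.5 kcal/mol barrier in electronic energy above the minimum at the reactant end of the path at ωB97M-V/def2-TZVP//B3LYP-D3(BJ)/def2-SVP in the gas phase. The fragments come with a reaction energy of 20.9 kcal/mol in electronic energy between the minima at the two ends of the path at ωB97M-V/def2-TZVP//B3LYP-D3(BJ)/def2-SVP in the gas phase.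

That leaves the guesses, one at a time. On the height of the climb, the blind forecast of 46.0 kcal/mol for the barrier in electronic energy above the minimum at the reactant end of the path at ωB97M-V/def2-TZVP//B3LYP-D3(BJ)/def2-SVP in the gas phase came out 11.5 kcal/mol too low. On the new bond to hydrogen, the blind forecast of 1.40 Å for C8-H7 at the transition state came out 0.15 Å too long, which counts as a hit. On the old bond to hydrogen, the forecast of 1.40 Å for C7-H7 came out 0.12 Å too short, which counts as a hit. On the look of the saddle point, the blind forecast that the transition state would be central does not hold: this is a late transition state.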